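`N#Cc1ccc([N:3]=[N+:5]=[N-:4])cc1.COC(=O)C[C:8]#[CH:7]`

What happens to the barrier of this azide and alkyne cycloaddition when the 4-cyanophenyl group on N3 gives way to a cyanomethyl group?

Let us begin with the drawings. The 4-cyanophenyl member is `N#Cc1ccc([N:3]=[N+:5]=[N-:4])cc1.COC(=O)C[C:8]#[CH:7]>>COC(=O)C[c:8]1[n:3](-c2ccc(C#N)cc2)[n:5][n:4][cH:7]1`, and the cyanomethyl member is `N#CC[N:3]=[N+:5]=[N-:4].COC(=O)C[C:8]#[CH:7]>>COC(=O)C[c:8]1[n:3](CC#N)[n:5][n:4][cH:7]1`. The alkyne partner is the same in both, `[CH:7]#[C:8]CC(=O)OC`, with a methylene linking C8 to the ester group. In each member N3-C8 forms at the internal alkyne carbon, and N4-C7 forms at the alkyne carbon that bears hydrogen. Each product carries a five-membered ring of three nitrogens and two carbons.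

The varied group sits directly on N3, an atom that forms a new bond. In one member N3 is bonded to a ring carbon, with the cyano group opposite it on the ring. In the other member N3 is bonded to a methylene carbon, and the cyano group stands on that methylene.

The forecaster reasoned that conjugation with the electron-poor ring would lower the empty orbital of the azide. The forecaster argued that the ring would also stabilize a partial charge on N3. The cyano group of the cyanomethyl member was thought to act only inductively through its saturated carbon. The forecaster reasoned that some conjugation would be lost at N3 in the transition state. The forecaster judged that the orbital lowering and the charge stabilization would outweigh that loss. The forecaster expected the 4-cyanophenyl member to have the lower barrier. The forecaster also guessed a size for the gap.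

The level is ωB97M-V/def2-TZVP//B3LYP-D3(BJ)/def2-SVP in the gas phase, the energies are given in electronic energy and a barrier is counted from the separated molecules, unless something else is named. The blind forecast that the 4-cyanophenyl member would have the lower barrier does not hold: the barrier in electronic energy above the separated molecules at ωB97M-V/def2-TZVP//B3LYP-D3(BJ)/def2-SVP in the gas phase for the cyanomethyl member, 15.7 kcal/mol, is lower than that for the 4-cyanophenyl member, 16.8 kcal/mol. As for the size of the gap, the blind forecast of 1.5 kcal/mol for the gap by which the 4-cyanophenyl member would lie below the other, both barriers taken in electronic energy above the separated molecules at ωB97M-V/def2-TZVP//B3LYP-D3(BJ)/def2-SVP in the gas phase, came out 2.6 kcal/mol too large. The barrier in electronic energy above the separated molecules at ωB97M-V/def2-TZVP//B3LYP-D3(BJ)/def2-SVP in the gas phase of the 4-cyanophenyl member lies 1.1 kcal/mol above that of the cyanomethyl member.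

Now look at each member's transition state. The bond at the changed atom is N3-C8. Bond orders are Wiberg bond orders in the IAO basis, at B3LYP-D3(BJ)/def2-SVP. The two members are about the same in the N3-C8 distance and the mean share of their change in bond order that the two forming bonds have made, all at the transition state.

The other forming bond is N4-C7. N4-C7 at the transition state of the cyanomethyl member, 2.12 Å, is longer than that bond at the transition state of the 4-cyanophenyl member, 2.07 Å. Within each member, N4-C7 at the transition state of the 4-cyanophenyl member, 2.07 Å, is shorter than N3-C8, 2.27 Å, and N3-C8 at the transition state of the cyanomethyl member, 2.25 Å, is longer than N4-C7, 2.12 Å.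

How evenly do the two forming bonds change? The synchronicity at the transition state of the cyanomethyl member, 0.91, is larger than that at the transition state of the 4-cyanophenyl member, 0.85. And where on the path do these structures stand? The transition state is early in both members.

Where does the step end? The reaction energy in electronic energy between the separate, relaxed molecules of the two sides at ωB97M-V/def2-TZVP//B3LYP-D3(BJ)/def2-SVP in the gas phase for the 4-cyanophenyl member, -72.2 kcal/mol, is higher than that for the cyanomethyl member, -78.2 kcal/mol.

There is a second pair of barriers to set beside the first. The barrier in electronic energy above the separated molecules at B3LYP-D3(BJ)/def2-SVP in the gas phase for the cyanomethyl member, 8.7 kcal/mol, is lower than that for the 4-cyanophenyl member, 10.0 kcal/mol.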